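What does this step do to its atoms, and how much does the number quoted for it depend on the way it is calculated?

Start with the two sides as drawn: `[CH:5]#[N+:9][CH2-:8].C[C:1](C)=[CH:3]C#N>>C[C:1]1(C)[CH:5]=[N:9][CH2:8][C@@H:3]1C#N`. As drawn, from left to right, this step is a 1,3-dipolar cycloaddition of a nitrile ylide to an alkene.

Look at what sits on the reacting atoms. In the nitrile ylide, C5 carries one hydrogen and a triple bond to N9, which bears the formal positive charge; C8 is a methylene end with the formal negative charge, bonded to N9. In the alkene, C1 carries two methyl groups and C3 carries one hydrogen and the cyano group, with a double bond between them. The product side holds one neutral molecule, a five-membered ring of C1, C5, N9, C8 and C3. Two bonds are new, C5-C1 and C8-C3, and no drawn bond is gone outright. C1-C3 drops to a single bond, and the link between C5 and N9 is drawn double in the ring. C1 is now bonded to four carbons, and C3 is drawn as a stereocentre.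

The two levels differ in how the energy is computed, not in the structures: the geometries are those of B3LYP-D3(BJ)/def2-SVP; by reaction energy is meant the difference between the separate, relaxed molecules of the two sides; the energies are electronic, in the gas phase.

This step's reaction energy is -56.1 kcal/mol at B3LYP/def2-SVP and -63.4 kcal/mol at B3LYP-D3(BJ)/def2-SVP: the reaction energy shifts by -7.3 kcal/mol.

Over 262 counted steps of this class, the same change of level shifts the reaction energy by -7.4 kcal/mol in the median, by -9.0 kcal/mol to -6.1 kcal/mol in eight of ten; this step is among those counted and lies inside that span.

As to a further step of the class, take 7.4 kcal/mol off the value at B3LYP/def2-SVP, and the result estimates that step's reaction energy at B3LYP-D3(BJ)/def2-SVP, allowing 1.6 kcal/mol, that span's farthest reach from its median; such a margin covers the move from one level to the other and says nothing of the error left at the second.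

This step by the rule: -56.1 kcal/mol less 7.4 kcal/mol comes to -63.5 kcal/mol; the value computed at B3LYP-D3(BJ)/def2-SVP is -63.4 kcal/mol, a gap of 0.1 kcal/mol, inside the margin. B3LYP-D3(BJ)/def2-SVP puts this step's reaction energy too high: on the same geometries ωB97M-V/def2-TZVP gives -71.3 kcal/mol.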